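`O=[N+]([O-])c1ccc([C:6]#[N+:7][O-:1])cc1.C1[CH:3]=[CH:4]1`

Two new bonds have to be made and none has to be broken outright: C6-C3 forms and O1-C4 forms; C6-N7 drops from a triple to a double bond, and C3-C4 drops to a single bond.

One molecule is `O=[N+]([O-])c1ccc(C#[N+][O-])cc1`, with its labels `O=[N+]([O-])c1ccc([C:6]#[N+:7][O-:1])cc1`. Its reacting chain runs C6, N7, O1. N7 carries a formal positive charge, and O1, at the end of the chain, carries a formal negative charge. C6 bears a phenyl ring, and a nitro group stands on that ring, para to the ring carbon that holds C6.

The other molecule is `C1=CC1`, with its labels `C1[CH:3]=[CH:4]1`. It is a ring of three carbon atoms with one double bond. That double bond joins C3 and C4, and the remaining ring atom is a methylene carbon. C3 and C4 carry one hydrogen each and no other group.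

The whole change is written `O=[N+]([O-])c1ccc([C:6]#[N+:7][O-:1])cc1.C1[CH:3]=[CH:4]1>>O=[N+]([O-])c1ccc([C:6]2=[N:7][O:1][C@@H:4]3C[C@H:3]23)cc1`. Both ends of the chain become attached to the two alkene carbons, so a ring closes.

The product is `O=[N+]([O-])c1ccc(C2=NO[C@@H]3C[C@H]23)cc1`, with its labels `O=[N+]([O-])c1ccc([C:6]2=[N:7][O:1][C@@H:4]3C[C@H:3]23)cc1`. It holds a five-membered ring of one nitrogen, one oxygen and three carbons, and this ring shares an edge with a three-membered ring of carbon atoms. Read around the new ring, the atoms run C6, N7, O1, C4, C3. C3 and C4 are the two shared atoms, each still with its hydrogen, and the methylene carbon bridges them. The phenyl ring stays on C6, now a ring atom, and the nitro group stays para on the phenyl ring. N7 and O1 carry no formal charge in the product.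

As drawn, this reaction is a 1,3-dipolar cycloaddition of a nitrile oxide to an alkene; a card of that class is counted over 54 such reactions that we have computed ourselves, each with a path that joins its two ends; all of them pair a nitrile oxide with a cyclopropene. At ωB97M-V/def2-TZVP//B3LYP-D3(BJ)/def2-SVP in the gas phase, all energies are electronic; a barrier counts from the separated molecules. Eight of ten barriers of the card lie between 8.6 kcal/mol and 12.7 kcal/mol; the median is 9.7 kcal/mol. With each member left out in turn, the median of the others misses its barrier by 1.4 kcal/mol on the mean and comes within two kcal/mol for 70% of them. Left out in its turn, this reaction is given 9.7 kcal/mol. Computed for this reaction itself, the barrier is 9.0 kcal/mol. Among the card's barriers this one lies inside the span that holds eight of ten. At 0.7 kcal/mol too high, the estimate's miss is smaller than the card's mean error of 1.4 kcal/mol. At the saddle point, C6-C3: between 2.26 Å and 2.31 Å in eight of ten of the card's reactions, 2.28 Å by the card's estimate, 2.29 Å in the calculation; O1-C4: between 2.35 Å and 2.52 Å in eight of ten of the card's reactions, 2.43 Å by the card's estimate, 2.44 Å in the calculation. As judged by how far its bonds have changed, the saddle point is early.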